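`C[n:6]1[n:5][n:3][c:2](-c2ccc(-c3ccccc3)cc2)[n:1]1`

Start with the ring. It has five atoms, four nitrogens and one carbon. N6 carries the methyl group and C2 carries the biphenyl group, a phenyl ring with a second phenyl ring para to C2. N1, N3 and N5 carry no substituent. Going round the ring, N6 is bonded to N5 and N1, N5 to N3, N3 to C2, and C2 to N1. So N1 sits between the two substituted ring atoms, and N3 and N5 sit side by side on the other arc.

The step as drawn: `C[n:6]1[n:5][n:3][c:2](-c2ccc(-c3ccccc3)cc2)[n:1]1>>C[N-:6][N+:1]#[C:2]c1ccc(-c2ccccc2)cc1.[N:5]#[N:3]`.

As drawn, from left to right, this step is a loss of dinitrogen from a 2,5-disubstituted tetrazole to a nitrile imine.

Reading across the arrow, N3 and N5 leave the ring as dinitrogen, so two ring bonds must break, C2-N3 and N6-N5. What stays is the chain running from the methyl group through N6 and N1 to C2 and on to the biphenyl group. On the right, N6 has a formal negative charge and N1 a formal positive charge, and the bond between N1 and C2 is drawn triple. The bond between N3 and N5 is drawn triple too.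

So what is open? How high is the saddle point between the two minima? Where along the path does it lie? Do the two ring bonds that break go together or one after the other? And how many stages does the path have?

Some conventions come next. Unless something else is named, an energy here is an electronic energy at B3LYP-D3(BJ)/def2-SVP in the gas phase, and a barrier is counted from the minimum at the reactant end of the path. Also, by bond order is meant the Wiberg bond order in the IAO basis.

Two bonds carry the story, C2-N3 and N6-N5: watch the length and bond order of each, with the energy beside them.

24% into the stretch of the path in which the bonds change, the electronic energy at B3LYP-D3(BJ)/def2-SVP in the gas phase stands at 28.8 kcal/mol above the minimum at the reactant end of the path; C2-N3 is 1.41 Å long (bond order 1.12), N6-N5 is 1.80 Å long (0.76).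

Now the question of order: where on the path does each breaking bond reach the midpoint of its change?

N6-N5 reaches half of its change at 31% of the stretch of the path in which the bonds change. C2-N3 reaches half of its change at 48% of that stretch.

Next stop is the saddle point itself. The transition state comes at 56% of that stretch, and judged by how far the bond changes have come, the transition state is late. For its height, the calculation has a barrier in electronic energy above the minimum at the reactant end of the path at B3LYP-D3(BJ)/def2-SVP in the gas phase that comes to 43.9 kcal/mol, and beside it stands a barrier in electronic energy above the minimum at the reactant end of the path at ωB97M-V/def2-TZVP//B3LYP-D3(BJ)/def2-SVP in the gas phase that comes to 51.8 kcal/mol.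

Now the count of stages. The path runs in one stage.

Past the saddle point, the same two bonds are the ones to look at, with the energy in view as well.

74% into the stretch of the path in which the bonds change, the electronic energy at B3LYP-D3(BJ)/def2-SVP in the gas phase stands at 39.7 kcal/mol above the minimum at the reactant end of the path; C2-N3 is 2.11 Å long (bond order 0.22), N6-N5 is 2.31 Å long (0.17).

The point at 74% of that stretch is not the path's end: its energy stands 14.4 kcal/mol above the minimum at the product end of the path. The step comes with a reaction energy of 25.3 kcal/mol in electronic energy between the minima at the two ends of the path at B3LYP-D3(BJ)/def2-SVP in the gas phase.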